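In `CC(=O)O/[CH:6]=[CH:3]/[CH:5]=[CH2:9].FC[CH:7]=[O:4]>>CC(=O)O[C@@H:6]1[CH:3]=[CH:5][CH2:9][C@@H:7](CF)[O:4]1`, an acetoxy group sits on C6 at one end of the diene, and the other end, C9, is a methylene end. On the other partner, C7 is the aldehyde carbon, with a fluoromethyl group attached to it, and O4 is its oxygen. Two bonds form: C9-C7 and C6-O4. The carbon-oxygen double bond C7-O4 drops to a single bond, C9-C5 and C3-C6 each drop to a single bond, and C5-C3 rises to a double bond. The product is a ring of six atoms holding one oxygen, with the acetoxy group on C6 and the fluoromethyl group on C7.

The step drawn here, read from left to right, is a hetero-Diels-Alder reaction of a diene with a heterodienophile.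

At the saddle point the reacting atoms form a ring of six atoms, and its shape is exo. This saddle point and the minima on both sides were optimised at B3LYP-D3(BJ)/def2-SVP, and every other level here is a single point on those geometries. How high is the barrier where the geometry was found? What does each single point give for the same saddle point? And how far does each of those numbers stand from the first?

What follows is electronic energy at B3LYP-D3(BJ)/def2-SVP in the gas phase, with each barrier counted from the separated molecules, wherever nothing else is named. The calculation finds a 13.1 kcal/mol barrier above the separated molecules, in electronic energy at B3LYP-D3(BJ)/def2-SVP in the gas phase. The first single point brings a 15.1 kcal/mol barrier above the separated molecules, in electronic energy at M06-2X/6-31G(d)//B3LYP-D3(BJ)/def2-SVP in the gas phase. With the basis set changed, the second gives an 18.6 kcal/mol barrier above the separated molecules, in electronic energy at M06-2X/def2-TZVP//B3LYP-D3(BJ)/def2-SVP in the gas phase. Keeping that basis set and changing the functional, the third gives an 18.6 kcal/mol barrier above the separated molecules, in electronic energy at ωB97M-V/def2-TZVP//B3LYP-D3(BJ)/def2-SVP in the gas phase.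

Now the two ends of the path. The optimised minima give a -33.9 kcal/mol reaction energy between the separate, relaxed molecules of the two sides, in electronic energy at B3LYP-D3(BJ)/def2-SVP in the gas phase. Next in the same order comes a -41.0 kcal/mol reaction energy between the separate, relaxed molecules of the two sides, in electronic energy at M06-2X/6-31G(d)//B3LYP-D3(BJ)/def2-SVP in the gas phase. The second single point brings a -34.9 kcal/mol reaction energy between the separate, relaxed molecules of the two sides, in electronic energy at M06-2X/def2-TZVP//B3LYP-D3(BJ)/def2-SVP in the gas phase. The third brings a -35.3 kcal/mol reaction energy between the separate, relaxed molecules of the two sides, in electronic energy at ωB97M-V/def2-TZVP//B3LYP-D3(BJ)/def2-SVP in the gas phase.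

Back to the barrier, and to the distance of each single point from the starting number. Set against B3LYP-D3(BJ)/def2-SVP, M06-2X/6-31G(d)//B3LYP-D3(BJ)/def2-SVP raises the barrier, counted from the separated molecules, by 2.0 kcal/mol; both barriers are in electronic energy in the gas phase. With the basis set changed, set against B3LYP-D3(BJ)/def2-SVP, M06-2X/def2-TZVP//B3LYP-D3(BJ)/def2-SVP raises the barrier, counted from the separated molecules, by 5.5 kcal/mol; both barriers are in electronic energy in the gas phase. For the third single point, set against B3LYP-D3(BJ)/def2-SVP, ωB97M-V/def2-TZVP//B3LYP-D3(BJ)/def2-SVP raises the barrier, counted from the separated molecules, by 5.5 kcal/mol; both barriers are in electronic energy in the gas phase.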